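`COC(=O)[C:6]#[N+:9][N-:8]C.CC(=O)[N:3]=[C:7]=[S:1]`

The ester group sits on C6, the carbon at the end of the triple bond to N9. N8, next to N9, carries a methyl group and the formal negative charge, and N9 carries the formal positive charge. In the second molecule the acetyl group sits on N3, and C7 stands between N3 and S1, double-bonded to both. The reaction as drawn is `COC(=O)[C:6]#[N+:9][N-:8]C.CC(=O)[N:3]=[C:7]=[S:1]>>COC(=O)[c:6]1[n:9][n:8](C)/[c:7](=[N:3]\C(C)=O)[s:1]1`.

As drawn, from left to right, this step is a 1,3-dipolar cycloaddition of a nitrile imine to an isothiocyanate.

Which bonds have to form? Two of them, C6-S1 and N8-C7. The product holds a five-membered ring of C6, N9, N8, C7 and S1. N3 stands outside that ring with its acetyl group, double-bonded to C7.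

What shape does the saddle point have? At the saddle point five of the six labelled atoms form a ring, and a bond that changes, N3-C7, lies outside it. The saddle point and the minima on both sides were optimised at B3LYP-D3(BJ)/def2-SVP in the gas phase. Every other level here is a single point on those geometries.

How high is the barrier, and how far does the number differ from level to level? What follows is electronic energy at B3LYP-D3(BJ)/def2-SVP in the gas phase, with each barrier counted from the separated molecules, wherever nothing else is named. The step has a barrier that comes to 3.2 kcal/mol in electronic energy above the separated molecules at B3LYP-D3(BJ)/def2-SVP in the gas phase. For the whole step the calculation finds a reaction energy of -61.3 kcal/mol in electronic energy between the separate, relaxed molecules of the two sides at B3LYP-D3(BJ)/def2-SVP in the gas phase.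

What does B3LYP-D3(BJ)/6-31G(d) give, where the basis set is the one difference? Single points on those geometries yield a barrier that comes to 3.1 kcal/mol in electronic energy above the separated molecules at B3LYP-D3(BJ)/6-31G(d)//B3LYP-D3(BJ)/def2-SVP in the gas phase. The two sides of the step stand apart by a reaction energy of -61.8 kcal/mol in electronic energy between the separate, relaxed molecules of the two sides at B3LYP-D3(BJ)/6-31G(d)//B3LYP-D3(BJ)/def2-SVP in the gas phase. With B3LYP-D3(BJ)/def2-SVP as the reference, B3LYP-D3(BJ)/6-31G(d)//B3LYP-D3(BJ)/def2-SVP moves the barrier, counted from the separated molecules, by no more than 0.1 kcal/mol, in electronic energy in the gas phase: the two values count as about the same.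

What of B3LYP/6-31G(d), which shares that basis set? Here the step has a barrier that comes to 10.5 kcal/mol in electronic energy above the separated molecules at B3LYP/6-31G(d)//B3LYP-D3(BJ)/def2-SVP in the gas phase. Its two sides stand apart by a reaction energy of -52.9 kcal/mol in electronic energy between the separate, relaxed molecules of the two sides at B3LYP/6-31G(d)//B3LYP-D3(BJ)/def2-SVP in the gas phase. With B3LYP-D3(BJ)/def2-SVP as the reference, B3LYP/6-31G(d)//B3LYP-D3(BJ)/def2-SVP gives a barrier, counted from the separated molecules, that is 7.3 kcal/mol higher, in electronic energy in the gas phase.

Two levels remain, each with another functional and another basis set. What does ωB97X-D/6-311+G(d,p) give? Single points on those geometries yield a barrier that comes to 10.0 kcal/mol in electronic energy above the separated molecules at ωB97X-D/6-311+G(d,p)//B3LYP-D3(BJ)/def2-SVP in the gas phase. For the whole step they yield a reaction energy of -64.6 kcal/mol in electronic energy between the separate, relaxed molecules of the two sides at ωB97X-D/6-311+G(d,p)//B3LYP-D3(BJ)/def2-SVP in the gas phase. With B3LYP-D3(BJ)/def2-SVP as the reference, ωB97X-D/6-311+G(d,p)//B3LYP-D3(BJ)/def2-SVP gives a barrier, counted from the separated molecules, that is 6.8 kcal/mol higher, in electronic energy in the gas phase.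

And ωB97M-V/def2-TZVP? Single points on the same geometries come to a barrier that comes to 9.2 kcal/mol in electronic energy above the separated molecules at ωB97M-V/def2-TZVP//B3LYP-D3(BJ)/def2-SVP in the gas phase. For the whole step there stands a reaction energy of -68.2 kcal/mol in electronic energy between the separate, relaxed molecules of the two sides at ωB97M-V/def2-TZVP//B3LYP-D3(BJ)/def2-SVP in the gas phase. With B3LYP-D3(BJ)/def2-SVP as the reference, ωB97M-V/def2-TZVP//B3LYP-D3(BJ)/def2-SVP gives a barrier, counted from the separated molecules, that is 6.0 kcal/mol higher, in electronic energy in the gas phase.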